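`CC[C:1]1=[CH:9][CH:5]=[CH:8]C1.C[CH:2]=[O:3]`

How far, and which way, is a reaction energy corrected for a step like this one, where two molecules join?

The bonds change in a ring of six atoms: C1, C9, C5, C8, O3 and C2. The step is drawn as `CC[C:1]1=[CH:9][CH:5]=[CH:8]C1.C[CH:2]=[O:3]>>CC[C@@:1]12C[C@@H:8]([CH:5]=[CH:9]1)[O:3][C@@H:2]2C`. The step drawn here, read from left to right, is a hetero-Diels-Alder reaction of a diene with a heterodienophile.

Take the left side. The diene is a five-membered carbon ring holding two double bonds, C1-C9 and C5-C8, and its fifth ring atom is a methylene carbon. C1 and C8 are the ends of the diene. The heterodienophile is acetaldehyde, and its double bond is C2-O3.

The right side holds one molecule, a bridged bicycle with C1 and C8 as its bridgeheads. Three bridges join these two atoms: the methylene carbon, the pair C9 and C5, and the pair C2 and O3.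

Two bonds form. The new bond C1-C2 links the ring carbon bearing the ethyl group to the carbon bearing the methyl group. The new bond C8-O3 links the ring carbon bearing a hydrogen to the oxygen. C1-C9 drops to a single bond. C5-C8 drops to a single bond. C2-O3 drops to a single bond. C9-C5 rises to a double bond, the one double bond of the product.

The class is one in which two molecules become one; everything here is at B3LYP-D3(BJ)/def2-SVP in the gas phase, the geometries and harmonic frequencies too; both reaction energies are differences between the separate, relaxed molecules of the two sides, product side less reactant side. This step's reaction energy: -7.5 kcal/mol in electronic energy, -2.2 kcal/mol with zero-point energy; the correction is +5.3 kcal/mol. Zero-point energy is what vibrations hold even at absolute zero; where two molecules join, part of their translation and rotation turns into new vibrations, which add to the product side's zero-point energy. Taking every class together, over 22,029 computed steps in which two molecules become one, none larger than 28 non-hydrogen atoms, the corrections have their median at +4.5 kcal/mol; +3.4 kcal/mol to +5.6 kcal/mol holds four in five; for a step whose class is not counted, that gives: electronic reaction energy plus 4.5 kcal/mol, margin 1.1 kcal/mol. That count is mostly of cycloadditions, though, and a whole class of any kind can lie outside its margin. The 648 steps counted for this class have their median correction at +5.0 kcal/mol, and four in five of the corrections lie between +3.4 kcal/mol and +5.7 kcal/mol; this step lies inside that range. The class's rule gives a further step's reaction energy with zero-point energy as its electronic reaction energy plus 5.0 kcal/mol, give or take 1.6 kcal/mol, as far as that range reaches from the median; neither margin says how accurate a reaction energy is at this level: each measures the spread of the correction. Here the rule by the count of molecules yields -3.0 kcal/mol and the calculation -2.2 kcal/mol: a gap of 0.8 kcal/mol, inside that rule's margin of 1.1 kcal/mol. The class's rule, worked likewise: -7.5 kcal/mol plus 5.0 kcal/mol gives -2.5 kcal/mol, 0.3 kcal/mol from the computed -2.2 kcal/mol, inside the class's margin of 1.6 kcal/mol; on this step the class's rule is the closer of the two.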